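In `[H]/N=C(\N)[C:4](O)=[O:8].O[CH2:5][CH2:7][NH2:2]>>[H]/N=C(\N)[C:4](O)([OH:8])[CH2:5]O.[NH:2]=[CH2:7]`, C5-C4 and H2-O8 have to be made and C5-C7 and N2-H2 have to be broken: what does this step look like, and how high is its barrier?

What changes in this step is this: a carbon-carbon bond forms, a hydrogen-oxygen bond forms, a carbon-carbon bond breaks, a hydrogen-nitrogen bond breaks, a carbon-nitrogen single bond becomes a double bond and a carbon-oxygen double bond becomes a single bond; the class of this step holds steps that start from two molecules, taken from a public data set and computed anew, that share one pattern of such changes with it. In the steps of one class the same bonds change and the same ones share an atom; the members have at most 10 non-hydrogen atoms.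

Start with the two molecules. The first, `[H]/N=C(\N)[C:4](=[O:8])O`, is a carboxylic acid whose carboxyl carbon C4 is joined to an amidine carbon; C4 bears the double-bonded oxygen O8 and a hydroxyl group. The second, `[NH2:2][CH2:7][CH2:5]O`, is ethanolamine. Its carbon C5 is a methylene carbon that bears the hydroxyl group, and its carbon C7 is a methylene carbon that bears the amino nitrogen N2. N2 carries H2 and one further hydrogen.

Now the changes between these atoms. C5-C7, the bond between the two methylene carbons of ethanolamine, breaks, and the new bond C5-C4 ties the hydroxyl-bearing carbon to the carboxyl carbon of the acid. N2-H2 breaks and H2-O8 forms, so H2 passes from the nitrogen to the carbonyl oxygen. C4-O8 drops to a single bond, and C7-N2 rises to a double bond. At the saddle point the reacting atoms C4, O8, H2, N2, C7 and C5 form a ring of six atoms.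

Two molecules come out. In `[H]/N=C(\N)[C:4](O)([OH:8])[CH2:5]O`, C4 now bears two hydroxyl groups, the amidine carbon and the hydroxyl-bearing carbon C5. The other product, `[CH2:7]=[NH:2]`, is methanimine, made of C7 and N2.

Counted from the separated molecules: electronic energies, gas phase, geometries from B3LYP-D3(BJ)/def2-SVP throughout. At B3LYP-D3(BJ)/def2-SVP this step's barrier is 68.4 kcal/mol, at ωB97M-V/def2-TZVP 82.2 kcal/mol: a move by +13.8 kcal/mol. Of its class 98 steps are computed alike: for them that move has a median of +10.1 kcal/mol, and eight of ten lie between +8.2 kcal/mol and +12.1 kcal/mol: this step lies over the upper end of that span. What to allow for on a next step of this class computed alike: 2.0 kcal/mol around the barrier at B3LYP-D3(BJ)/def2-SVP with the class's median added, as in eight of ten or more of these steps. If nothing is added, this step's barrier at B3LYP-D3(BJ)/def2-SVP is 13.8 kcal/mol off the one at ωB97M-V/def2-TZVP; once the median is added the distance is 3.7 kcal/mol (the sum: 78.5 kcal/mol): outside the allowance. This step belongs to the 98 steps counted.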